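`CO/[CH:1]=[CH:8]/[CH2:3][B:2](OC)OC.[CH2:6]=[O:7]`

Which bonds change when this methoxy-substituted allylic boronate ester meets formaldehyde, and how high is the barrier of the step? A methoxy group sits on C1, which is joined by a double bond to C8. C8 bears one hydrogen and is joined to the methylene carbon C3, and C3 carries the boron atom B2, which holds two further methoxy groups. Across the C1-C8 double bond, the methoxy group and C3 stand on opposite sides as drawn. The partner is formaldehyde, with two hydrogens on C6 and the carbonyl oxygen O7. The reaction as drawn is `CO/[CH:1]=[CH:8]/[CH2:3][B:2](OC)OC.[CH2:6]=[O:7]>>CO[C@@H:1]([CH:8]=[CH2:3])[CH2:6][O:7][B:2](OC)OC`. The step drawn here, read from left to right, is an allylboration of an aldehyde.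

Two bonds form, both to the formaldehyde unit: C1-C6 joins the methoxy-bearing carbon to the carbonyl carbon, and B2-O7 joins boron to the carbonyl oxygen. One bond breaks: C3-B2 is lost. Three further bonds change order: C8-C3 rises to a double bond, C1-C8 drops to a single bond, and O7-C6 drops to a single bond. The reacting atoms are C1, C8, C3, B2, O7 and C6, and at the saddle point they form a ring of six atoms with a boat shape. In the product, C1 is a stereocentre, drawn as one configuration, and bears the methoxy group, a hydrogen, a vinyl group made of C8 and C3, and the methylene carbon C6. C6 is linked through O7 to boron, which now bears three oxygens.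

The geometries come from B3LYP-D3(BJ)/def2-SVP; the barriers, electronic energies in the gas phase, count from the separated molecules. The barrier of this step: 5.0 kcal/mol at B3LYP-D3(BJ)/def2-SVP; 11.7 kcal/mol at ωB97M-V/def2-TZVP; the move, +6.7 kcal/mol. For that change the class's median is +7.0 kcal/mol over 70 steps computed alike; eight of ten lie between +5.5 kcal/mol and +8.9 kcal/mol; this step lies inside that span. The barrier at B3LYP-D3(BJ)/def2-SVP with the class's median added came within 1.9 kcal/mol of the barrier at ωB97M-V/def2-TZVP in eight of ten or more of these steps: allow for as much on a next step of the class. This step's own sum, 12.0 kcal/mol, misses its barrier at ωB97M-V/def2-TZVP by 0.3 kcal/mol: within the allowance; taken as it is, the barrier at B3LYP-D3(BJ)/def2-SVP misses that at ωB97M-V/def2-TZVP by 6.7 kcal/mol; this step is one of the 70 steps counted.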